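`CC(C)(C)[N+:5]([B-:3](Cl)(Cl)[CH2:6][CH:8]=[CH2:1])=[CH2:7]`

Notes to self, straight from the drawing: N5 carries a tert-butyl group and is bonded to B3, and B3 carries two chlorines. The step as drawn: `CC(C)(C)[N+:5]([B-:3](Cl)(Cl)[CH2:6][CH:8]=[CH2:1])=[CH2:7]>>CC(C)(C)[N:5]([B:3](Cl)Cl)[CH2:7][CH2:1][CH:8]=[CH2:6]`.

The step drawn here, read from left to right, is a transfer of the allyl group from boron to the imine carbon within the adduct of an allylborane with an imine, over a ring of six, giving an aminoborane.

In the reactant N5 bears a formal positive charge and B3 a formal negative charge. N5 is double-bonded to C7, a methylene end. B3 holds the allyl chain through C6, a methylene carbon; C6 is joined to C8, which bears one hydrogen, and C8 is double-bonded to C1, the methylene end of the chain. C1-C7 forms. C6-B3 breaks. C8-C6 rises to a double bond. C1-C8 drops to a single bond, and N5-C7 drops to a single bond. In the product both formal charges are gone: N5 is three-coordinate, bonded to the tert-butyl carbon, to B3 and to C7. The new four-carbon chain runs C7, C1, C8, C6 away from nitrogen, with C6 as its methylene end. At the saddle point the six reacting atoms lie as a boat.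

Every structure stays as optimised in the gas phase; a solvent model changes the energy alone; the barriers told here are electronic energies, all at B3LYP-D3(BJ)/def2-SVP; barriers are heights above the reactant at its lowest located minimum. This step's barrier stands at 16.1 kcal/mol in the gas phase and at 17.9 kcal/mol in a conductor-like polarizable continuum model of toluene, and the shift is +1.8 kcal/mol. In the class as counted, 81 steps, the shift of the barrier has +1.2 kcal/mol as its median and +0.5 kcal/mol to +1.8 kcal/mol as the span of eight in ten; this step is one of the counted; it lies at the upper edge of that span. When a further step of the class is taken up, add 1.2 kcal/mol to the value in the gas phase, and the result estimates that step's barrier in the conductor-like model of toluene, in most cases within 0.7 kcal/mol, the span's greatest distance from the median; the margin tells how well the one medium's barrier can stand in for the other's, nothing on the continuum model's accuracy; with 0.7 kcal/mol of margin on 1.2 kcal/mol, eight cases of ten share the sign of the shift, while its size runs from +0.5 kcal/mol to +1.8 kcal/mol. This step's barrier by the rule is 16.1 kcal/mol plus 1.2 kcal/mol, which is 17.3 kcal/mol; the calculation in the conductor-like model of toluene gives 17.9 kcal/mol, a distance of 0.6 kcal/mol, inside the margin; with nothing added the gap would be 1.8 kcal/mol.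

How often such an estimate holds was counted on some computed cases of the class; for further cases it may hold less often.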